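`C1[CH:3]([c:7]2[c:10]([cH:6]nc(N)n2)-[c:9]2[c:1]3c(nc[cH:4]2)ccc[cH:8]3)C1`

Look first at the bond C9-C10, the single link that joins a quinoline to an aminopyrimidine: `C1[CH:3]([c:7]2[c:10]([cH:6]nc(N)n2)-[c:9]2[c:1]3c(nc[cH:4]2)ccc[cH:8]3)C1`. What happens here is the passage of two linked aromatic rings through a common plane. The motion is a pure rotation about that link, with the two rings as the turning bodies, and start and end are drawn alike. Both geometries and energies were computed with OrbMol v2, which is a neural network potential.

Now the rim of each ring, as these notes need it. C9 sits in the nitrogen-bearing ring of the quinoline, bonded to the fusion carbon C1, and the benzo ring carries H8 on the carbon next to C1. C10 sits in the pyrimidine between C6 and C7, and a cyclopropyl ring hangs from C7, with H3 on its attachment carbon. The amino group lies across the pyrimidine, opposite C10, out of the action. Next to the axis, C1 belongs to a fused ring, C4 bears a hydrogen, C7 bears a branched alkyl carbon and C6 bears a hydrogen.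

The drawing gives the connections and leaves the shape open, and I want answers to a few questions. How far does the axis turn between the three points? Which rim atoms meet at the top, and which hydrogens come nearest? Does the link stretch, and does the angle at C10 open? What does the crossing cost, and does the end sit level with the start?

Shape first. The twist about C9-C10 reads 5° at the top, against about 65° at the outset and about 75° at the finish. At the top C1 faces C6 and C4 faces C7. The torsion angle C1-C9-C10-C7 is 173° at the top. Where C1 passes C6, the nearest approach is H8···H6 at 1.76 Å. Where C4 passes C7, the nearest approach is H4···H3 at 2.01 Å.

Then the frame around the axis. C9-C10 passes from 1.48 Å through 1.49 Å at the top to 1.49 Å. At the outset the angle C9-C10-C6 is 120°, at the top 123°, at the finish 121°.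

Worth writing down the limit of this path as well. A second flat form, C1 beside C7, was left out. Then the pedigree of the numbers. The potential stands in for ωB97M-V/def2-TZVPD.

Energies next, with the baseline stated first. The zero is the starting form, in gas-phase electronic energy, save where noted. The path carries a 19.5 kcal/mol barrier in electronic energy. The path was traced from a single initial conformer. Thermal corrections give 21.1 kcal/mol as the free energy of activation at 298 K (low modes treated after Grimme). The end lies at 0.9 kcal/mol in electronic energy against the start, which counts as level. In free energy at 298 K the end lies at 0.1 kcal/mol against the start.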